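`N#[C:4][CH:6](N)/[C:2](N)=[N:9]/N`

Student: A paper quotes one barrier for this cyano shift; how does that number come out when the same structures are taken to other levels?

Tutor: Look at the ring in which the bonds change. At the saddle point the reacting atoms C4, C6, C2 and N9 form a ring of four atoms. To see where it comes from, read the reactant `N#[C:4][CH:6](N)/[C:2](N)=[N:9]/N`. C4 is the carbon of the cyano group, and it hangs on C6, a carbon that also bears a hydrogen and an amino group. C6 is joined to C2, which carries its own amino group and is drawn with a double bond to N9; N9 in turn holds a further amino group. In the product `N#[C:4][N:9](N)/[C:2](N)=[CH:6]\N` the cyano group stands on N9. So N9-C4 forms and C6-C4 breaks. Along the backbone, C6-C2 rises to a double bond, and C2-N9 drops to a single bond. The cyano carbon passes from one end of the C6, C2, N9 chain to the other end, and this closes the ring at the saddle point.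

The saddle point and the minima on both sides of it were optimised at one level only; each other level is a single point on those structures. Before any energy, the convention: the level is B3LYP-D3(BJ)/def2-SVP in the gas phase and the energies are given in electronic energy, unless something else is named; a barrier is counted from the minimum at the reactant end of the path.

How high is the barrier at the level of the geometries? The calculation finds a barrier of 57.5 kcal/mol in electronic energy above the minimum at the reactant end of the path at B3LYP-D3(BJ)/def2-SVP in the gas phase. What remains of it once the dispersion term is left out? Then the answer is a barrier of 57.7 kcal/mol in electronic energy above the minimum at the reactant end of the path at B3LYP/def2-SVP//B3LYP-D3(BJ)/def2-SVP in the gas phase. And what does the third level give for the same structures? There the step has a barrier of 62.6 kcal/mol in electronic energy above the minimum at the reactant end of the path at M06-2X/def2-TZVP//B3LYP-D3(BJ)/def2-SVP in the gas phase.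

The reaction energies deserve the same questions, in the same order of levels. Between reactant and product the level of the geometries gives a reaction energy in electronic energy between the minima at the two ends of the path at B3LYP-D3(BJ)/def2-SVP in the gas phase that comes to 15.3 kcal/mol. Its partner that lacks the dispersion term has a reaction energy in electronic energy between the minima at the two ends of the path at B3LYP/def2-SVP//B3LYP-D3(BJ)/def2-SVP in the gas phase that comes to 15.6 kcal/mol. The third level yields a reaction energy in electronic energy between the minima at the two ends of the path at M06-2X/def2-TZVP//B3LYP-D3(BJ)/def2-SVP in the gas phase that comes to 18.1 kcal/mol.

Now the shifts of the barrier. As for dispersion, at B3LYP-D3(BJ)/def2-SVP, in electronic energy, the D3(BJ) dispersion term moves the barrier, counted from the minimum at the reactant end of the path, by 0.2 kcal/mol, which counts as about the same. As for the third level, set against B3LYP-D3(BJ)/def2-SVP, M06-2X/def2-TZVP//B3LYP-D3(BJ)/def2-SVP raises the barrier, counted from the minimum at the reactant end of the path, by 5.1 kcal/mol, both in electronic energy in the gas phase.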